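Bonds to begin with. The step as drawn is `C1CC1[C:2](C1CC1)=[O+:9][O-:8].N#CCC[NH2:3]>>N#CCC[NH:3][C:2](C1CC1)(C1CC1)[O:9][OH:8]`. C2-N3 must form. O8-H3 must form. N3-H3 must break. C2-O9 drops to a single bond. H3 moves from N3 to O8 in the same step. The step drawn here, read from left to right, is an addition of an N-H bond across a carbonyl oxide. Partner A is `[O-:8][O+:9]=[C:2](C1CC1)C1CC1`, which bears C2, O8 and O9, and partner B is `N#CCC[NH2:3]`, which bears H3 and N3.

Now the neighbours of the reacting atoms. C2 carries two cyclopropyl rings. O9 bears the formal positive charge and O8 the formal negative one. N3 carries two hydrogens, H3 among them, and two methylene groups separate it from the cyano group. In the product, C2 holds N3, O9 and both rings, and O8 holds the former H3.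

That leaves me with open questions. Which partner gives electrons? What does the saddle point look like? Does the hydrogen travel in a stage of its own? How high is the climb, and where does the step end?

I take the electrons now. The bond orders are of Wiberg's kind, in the IAO basis and the charges are IAO charges, at B3LYP-D3(BJ)/def2-SVP. Partner B has given up 0.20 e of charge at the transition state, and partner A has taken up 0.20 e of charge at the transition state. N3 is the atom to check next. It has a charge of -0.58 e on N3 at the reactant end of the path and then a charge of -0.43 e on N3 at the transition state.

On to the geometry. The optimised structure has lengths of 2.00 Å for C2-N3 and 1.57 Å for O8-H3 and 1.09 Å for N3-H3. Next I want each bond's progress. C2-N3 stands at 42% of its change in bond order. O8-H3 stands at 19% of its change in bond order, and N3-H3 stands at 19% of its change in bond order. C2-N3 is further along than N3-H3 at the transition state.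

I return to the hydrogen. Along the path O8-H3 and N3-H3 change together, and the path runs in one stage. Where on the path am I? On average the three forming and breaking bonds stand at 27% of their change in bond order at the transition state, and this is an early transition state.

Energies come next. For these, the setting, unless another is named: free energy (harmonic, 1 atm), ωB97M-V/def2-TZVP//B3LYP-D3(BJ)/def2-SVP, the gas phase, with a barrier measured from the separated molecules. The calculation gives a barrier of 11.0 kcal/mol at ωB97M-V/def2-TZVP//B3LYP-D3(BJ)/def2-SVP in the gas phase, in free energy (harmonic, 1 atm), above the separated molecules. The step ends with a -24.8 kcal/mol reaction energy at ωB97M-V/def2-TZVP//B3LYP-D3(BJ)/def2-SVP in the gas phase, in free energy (harmonic, 1 atm), between the separate, relaxed molecules of the two sides.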